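Six atoms close a ring at the saddle point of this step, `N=[C:5]=[CH2:6].C[CH2:9][NH:7]N>>[H]/N=[CH:5]\[CH3:6].C/[CH:9]=[N:7]/N`: C5, H9, C9, N7, H7 and C6. What can be read from the drawn structures alone? The two hydrogens change partners: C5-H9 forms, C6-H7 forms, C9-H9 breaks, N7-H7 breaks. C9-N7 rises to a double bond, and C6-C5 drops to a single bond.

A sceptic asks next where that ring came from. The saddle point and the minima on both sides were optimised at B3LYP-D3(BJ)/def2-SVP in the gas phase; every other level here is a single point on those geometries. What, then, has to be known before anyone quotes a barrier for this step? How high does the saddle point lie at the level of its own geometry? What does each single point give on the same structures? How far does each of those numbers stand from the geometry's own?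

One convention comes before any number: unless something else is named, an energy here is an electronic energy at B3LYP-D3(BJ)/def2-SVP in the gas phase, and a barrier is counted from the separated molecules. The saddle point's own level brings a barrier in electronic energy above the separated molecules at B3LYP-D3(BJ)/def2-SVP in the gas phase that comes to 37.5 kcal/mol. What does the first single point give? The calculation finds a barrier in electronic energy above the separated molecules at B3LYP/def2-SVP//B3LYP-D3(BJ)/def2-SVP in the gas phase that comes to 42.4 kcal/mol. The second single point yields a barrier in electronic energy above the separated molecules at M06-2X/def2-TZVP//B3LYP-D3(BJ)/def2-SVP in the gas phase that comes to 48.1 kcal/mol. And the third? Here the computed value is a barrier in electronic energy above the separated molecules at ωB97M-V/def2-TZVP//B3LYP-D3(BJ)/def2-SVP in the gas phase that comes to 48.0 kcal/mol.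

The same questions apply to the two sides of the step, taken apart. What separates them? Starting from the geometry's own level, the step has a -19.6 kcal/mol reaction energy in electronic energy between the separate, relaxed molecules of the two sides at B3LYP-D3(BJ)/def2-SVP in the gas phase. The first single point brings a -19.8 kcal/mol reaction energy in electronic energy between the separate, relaxed molecules of the two sides at B3LYP/def2-SVP//B3LYP-D3(BJ)/def2-SVP in the gas phase. The second comes with a -16.1 kcal/mol reaction energy in electronic energy between the separate, relaxed molecules of the two sides at M06-2X/def2-TZVP//B3LYP-D3(BJ)/def2-SVP in the gas phase. The third ends with a -17.2 kcal/mol reaction energy in electronic energy between the separate, relaxed molecules of the two sides at ωB97M-V/def2-TZVP//B3LYP-D3(BJ)/def2-SVP in the gas phase.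

One question remains open: how far does each single point stand from the barrier of the geometry's own level? Take them in the same order. In electronic energy in the gas phase, the change from B3LYP-D3(BJ)/def2-SVP to B3LYP/def2-SVP//B3LYP-D3(BJ)/def2-SVP raises the barrier, counted from the separated molecules, by 5.0 kcal/mol. For the second single point, in electronic energy in the gas phase, the change from B3LYP-D3(BJ)/def2-SVP to M06-2X/def2-TZVP//B3LYP-D3(BJ)/def2-SVP raises the barrier, counted from the separated molecules, by 10.6 kcal/mol. For the third, in electronic energy in the gas phase, the change from B3LYP-D3(BJ)/def2-SVP to ωB97M-V/def2-TZVP//B3LYP-D3(BJ)/def2-SVP raises the barrier, counted from the separated molecules, by 10.5 kcal/mol.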